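The reactant `O[c:9]1[cH:8][cH:5][cH:6][nH]1` is a five-membered ring of four carbons and one nitrogen. C9 bears the hydroxyl group and is bonded to the ring nitrogen, which carries a hydrogen. C6 stands on the other side of that nitrogen and carries a hydrogen of its own. C8 is the ring neighbour of C9, C5 the ring neighbour of C6, and C8 and C5 are joined to each other.

Which bonds must change to reach `O[C@:9]12[CH:8]=[CH:5][C@H:6]1N2`? Across the ring, C9-C6 forms. With the nitrogen, these two carbons then make a ring of three atoms, and with C5 and C8 a ring of four. The double bond left in the product is drawn between C8 and C5. No bond of the ring skeleton breaks.

What would one expect from these structures alone? The forecaster reasoned that the stabilization of the conjugated five-membered ring would be lost, since both C9 and C6 would become saturated centres. It reasoned that two small fused rings would have to be built at once, so the product should lie well above the reactant. The hydroxyl group and the nitrogen lone pair were expected to give some help against these costs. The forecaster concluded that the barrier would be very high. It reasoned that a step so costly in energy should place its transition state close to the product. Since only one bond forms, the forecaster expected a smooth path through a single transition state.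

Two conventions come ahead of the numbers. On energies: unless something else is named, an energy here is an electronic energy at B3LYP-D3(BJ)/def2-SVP in the gas phase, and a barrier is counted from the minimum at the reactant end of the path. On bonding: by bond order is meant the Wiberg bond order in the IAO basis, by charge the IAO charge.

How close have C9 and C6 come on the way to the top? The calculation finds that 27% into the stretch of the path in which the bonds change, the electronic energy at B3LYP-D3(BJ)/def2-SVP in the gas phase stands at 99.7 kcal/mol above the minimum at the reactant end of the path; C9-C6 is 1.89 Å long (bond order 0.38).

Where does the top itself lie? In the calculation, the transition state lies at 35% of the stretch of the path in which the bonds change. On the position of the transition state: the blind forecast that the transition state would be late does not hold: judged by how far the bond changes have come, the transition state is central.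

How high is it? The calculation gives a barrier of 99.9 kcal/mol in electronic energy above the minimum at the reactant end of the path at B3LYP-D3(BJ)/def2-SVP in the gas phase. A single-point energy on the same geometry gives a barrier of 96.6 kcal/mol in electronic energy above the minimum at the reactant end of the path at ωB97M-V/def2-TZVP//B3LYP-D3(BJ)/def2-SVP in the gas phase. On the height: the blind forecast of 65.0 kcal/mol for the barrier in electronic energy above the minimum at the reactant end of the path at B3LYP-D3(BJ)/def2-SVP in the gas phase came out 34.9 kcal/mol too low.

What is there to look at beyond the top? The distance between C9 and C6 and the energy near the product end of the stretch are the things to watch. The calculation finds that 93% into the stretch of the path in which the bonds change, the electronic energy at B3LYP-D3(BJ)/def2-SVP in the gas phase stands at 86.9 kcal/mol above the minimum at the reactant end of the path; C9-C6 is 1.53 Å long (bond order 0.87).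

Does the path pause anywhere between these points? On its shape: the blind forecast that the path would run in one stage holds: along the path the bonds change in one stage.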